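The bonds to be made and broken can be read off the reaction as drawn: `Fc1ccc([N:2]=[N+:5]=[N-:3])cc1.CC(=O)OC[C:1]#[C:6]C>>CC(=O)OC[c:1]1[n:2](-c2ccc(F)cc2)[n:5][n:3][c:6]1C`. Two bonds form, N2-C1 and N3-C6, and no bond breaks. In the azide, the three nitrogens stand in a chain: N2 carries the fluorophenyl ring, N5 in the middle carries a formal positive charge, and N3 at the end carries a formal negative charge. In the alkyne, C1 and C6 are joined by a triple bond; C1 carries the methylene group that leads to the acetate ester, and C6 carries the methyl group. N2 joins C1 and N3 joins C6, so the chain and the two carbons close into a ring. The new ring of the product has five members, three nitrogens and two carbons, and its drawing holds no formal charge. The fluorophenyl group stands on N2, next to C1 with its methylene group, and the methyl group stands on C6, next to N3. The ester group stays as drawn on both sides, and so does the fluorine on the benzene ring.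

As drawn, from left to right, this step is a 1,3-dipolar cycloaddition of an azide to an alkyne.

The calculation now takes over from the drawing. Energies are given in electronic energy at B3LYP-D3(BJ)/def2-SVP in the gas phase and a barrier is counted from the complex of the two partners, unless something else is named. The bond orders are of Wiberg's kind, in the IAO basis and the charges are IAO charges. Where does the transition state lie? The transition state is reached at 29% of the stretch of the path in which the bonds change. How high does it stand? The climb to it comes out as a barrier of 21.0 kcal/mol in electronic energy above the complex of the two partners at B3LYP-D3(BJ)/def2-SVP in the gas phase. Beside it stands a barrier of 25.3 kcal/mol in electronic energy above the complex of the two partners at ωB97M-V/def2-TZVP//B3LYP-D3(BJ)/def2-SVP in the gas phase. How far have the two forming bonds come there? Early or late is judged here by the bond orders: on average the two forming bonds have come 22% of their way at the transition state (early under 40%, late over 60%), which makes it early; the place on the way, in per cent of the stretch, is a second measure. The path runs in one stage.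

The atoms to watch now are N2 and C1 on one side of the forming ring, N3 and C6 on the other. 50% into the stretch of the path in which the bonds change, the electronic energy at B3LYP-D3(BJ)/def2-SVP in the gas phase stands at 13.5 kcal/mol above the complex of the two partners; N2-C1 is 2.06 Å long (bond order 0.49), N3-C6 is 1.82 Å long (0.67). N2-C1 and N3-C6 are the bonds to read again. 99% into that stretch the energy stands at -45.1 kcal/mol; N2-C1 is 1.47 Å long (bond order 1.13), N3-C6 is 1.38 Å long (1.26). The path goes on beyond the point at 99% of that stretch: the energy there is still 16.9 kcal/mol above the minimum at the product end of the path. The step has a reaction energy that comes to -62.0 kcal/mol in electronic energy between the minima at the two ends of the path at B3LYP-D3(BJ)/def2-SVP in the gas phase.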